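Swap a methyl group for a methoxy group on one carbon of a diene: what happens to the barrier of its ring closure with an aldehyde, and to the two bonds that close the ring? Start with the methoxy member, drawn with labels on the reacting atoms: `CO[C:7]([CH:5]=[CH2:3])=[CH2:8].N#Cc1cccc([CH:6]=[O:9])c1>>CO[C:7]1=[CH:5][CH2:3][O:9][C@@H:6](c2cccc(C#N)c2)[CH2:8]1`. The methyl member is that same reaction with a methyl group on C7 in place of the methoxy group: `C[C:7]([CH:5]=[CH2:3])=[CH2:8].N#Cc1cccc([CH:6]=[O:9])c1>>C[C:7]1=[CH:5][CH2:3][O:9][C@@H:6](c2cccc(C#N)c2)[CH2:8]1`.

Read the labels with me. The diene runs C3, C5, C7, C8, and the aldehyde brings C6 and O9. Two bonds form: C8-C6 joins one methylene end of the diene to the carbonyl carbon, and C3-O9 joins the other methylene end to the carbonyl oxygen. The ring that closes holds C3, C5, C7, C8, C6 and O9, six atoms, and in the drawn product C7-C5 is the double bond. Where is the varied group, then? On C7, which forms neither new bond; C7 stands right next to C8, which does.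

So two questions are open. Does the group touch the barrier at all? And do C8-C6, beside the group, and C3-O9, at the other end of the diene, answer in the same way?

Take the barrier. The level is ωB97M-V/def2-TZVP//B3LYP-D3(BJ)/def2-SVP in the gas phase, the energies are given in electronic energy and a barrier is counted from the separated molecules, unless something else is named. For this pair of reactions, going from the methyl member to the methoxy member lowers the barrier in electronic energy above the separated molecules at ωB97M-V/def2-TZVP//B3LYP-D3(BJ)/def2-SVP in the gas phase by 1.7 kcal/mol, from 22.0 kcal/mol to 20.3 kcal/mol.

Now you walk to each transition state. Where on the path does it stand? The transition state is central in both members. To follow the bonds you need one convention: the bond orders are of Wiberg's kind, in the IAO basis, at B3LYP-D3(BJ)/def2-SVP. The group stands on C7, and C7 is bonded to C8. The bond to ask about next is C8-C6. How far has it come? The share of its change in bond order that C8-C6 has made at the transition state of the methyl member, 45%, is smaller than that at the transition state of the methoxy member, 53%. What about C3-O9 and the mean of the two new bonds? The two members are about the same in the mean share of their change in bond order that the two forming bonds have made and the share of its change in bond order that C3-O9 has made, all at the transition state. Inside the methoxy member, which of the two has come further? C8-C6 is further along than C3-O9 at the transition state of the methoxy member.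

How evenly do the two bonds change in each member? The synchronicity at the transition state of the methoxy member, 0.81, is smaller than that at the transition state of the methyl member, 0.92. Where does the step end, once the ring is closed? The reaction energy in electronic energy between the separate, relaxed molecules of the two sides at ωB97M-V/def2-TZVP//B3LYP-D3(BJ)/def2-SVP in the gas phase for the methyl member, -26.4 kcal/mol, and that for the methoxy member, -26.1 kcal/mol, are about the same.

One last look, for you to weigh yourself: the method that produced the geometries. There, the barrier in electronic energy above the separated molecules at B3LYP-D3(BJ)/def2-SVP in the gas phase for the methoxy member, 15.4 kcal/mol, is lower than that for the methyl member, 16.7 kcal/mol.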